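Let us put the step on the board and read the groups off the drawing: `C[Si:2](C)(C)[C@@H:5]1[CH:9]=[CH:7][CH:8]=[C:4]1C1CC1>>C[Si:2](C)(C)[C@H:9]1[CH:5]=[C:4](C2CC2)[CH:8]=[CH:7]1`. The trimethylsilyl group sits on C5, a saturated carbon of a five-membered ring, and C5 has C9 and C4 as its ring neighbours. C4 carries the cyclopropyl group, and C9 carries only hydrogen. On the right of the arrow, silicon stands on C9, and C5 has become a member of the diene. So Si2-C9 forms and Si2-C5 breaks. Around the ring, as drawn, C5-C4 and C7-C8 rise to double bonds, and C9-C7 and C8-C4 drop to single bonds. The step drawn here, read from left to right, is a [1,5]-sigmatropic shift of a silyl group around a cyclopentadiene ring.

What would we expect from these structures alone? The forecaster reasoned that silicon would slide across the C5-C9 edge of the ring in one concerted motion. It expected a bridged arrangement with Si2 partly bound to both C5 and C9. The forecaster argued that long and polarizable silicon-carbon bonds would let silicon hold two ring carbons at once. The forecaster inferred the height of the barrier from this bridging ability. The forecaster assumed that Si2-C5 would break and Si2-C9 would form in step, with neither leading. The forecaster pictured the transition state as central, and it expected one continuous stage with no intermediate.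

Now we walk the path from the reactant end. What follows is electronic energy at B3LYP-D3(BJ)/def2-SVP in the gas phase wherever nothing else is named, with each barrier counted from the minimum at the reactant end of the path. The charges are IAO charges and the bond orders are of Wiberg's kind, in the IAO basis. Look at the bonds from Si2 to C5 and C9: at 26% of the stretch of the path in which the bonds change the electronic energy at B3LYP-D3(BJ)/def2-SVP in the gas phase is 11.0 kcal/mol above the minimum at the reactant end of the path, with Si2-C9 at 2.41 Å (bond order 0.16), Si2-C5 at 2.04 Å (0.62).

Where does the transition state lie? The transition state lies at 45% of the stretch of the path in which the bonds change. The blind forecast that the transition state would be central holds: judged by how far the bond changes have come, the transition state is central.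

The climb to that transition state comes out as a 14.5 kcal/mol barrier in electronic energy above the minimum at the reactant end of the path at B3LYP-D3(BJ)/def2-SVP in the gas phase. Next to it stands a 13.5 kcal/mol barrier in electronic energy above the minimum at the reactant end of the path at ωB97M-V/def2-TZVP//B3LYP-D3(BJ)/def2-SVP in the gas phase. For the height of the climb, the blind forecast of 14.0 kcal/mol for the barrier in electronic energy above the minimum at the reactant end of the path at B3LYP-D3(BJ)/def2-SVP in the gas phase came out 0.5 kcal/mol too low, which counts as a hit.

Do the two silicon-carbon bonds change together or one after the other? The blind forecast that the two bonds would change together along the path is left without a verdict here. Si2-C5 and Si2-C9 are about equally far along at the transition state. Bond by bond, Si2-C5 is half changed at 46% of the stretch of the path in which the bonds change, and Si2-C9 is half changed at 47% of that stretch.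

We look again at the bonds from Si2 to C9 and C5: at 74% of the stretch of the path in which the bonds change the electronic energy at B3LYP-D3(BJ)/def2-SVP in the gas phase is 8.1 kcal/mol above the minimum at the reactant end of the path, with Si2-C9 at 2.00 Å (bond order 0.66), Si2-C5 at 2.46 Å (0.12). At 74% of that stretch the path is not yet at its end: the energy there lies 8.3 kcal/mol above the minimum at the product end of the path. The calculation gives a reaction energy in electronic energy between the minima at the two ends of the path at B3LYP-D3(BJ)/def2-SVP in the gas phase that comes to -0.2 kcal/mol.

What shape does the whole path have? The blind forecast that the path would run in one stage holds: along the path the bonds change in one stage.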